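The bonds that have to be made and broken can be read from the labels of the reaction `C[C:5](C)(C)[CH:3](N)[OH:8]>>C[CH:5](C)C.N[CH:3]=[O:8]`. Steps of two public data sets, computed anew, with the same pattern of forming, breaking and order-changing bonds between the same elements make up its class. One new bond has to be made, C5-H8, and two bonds have to be broken, O8-H8 and C5-C3. C3-O8 rises to a double bond. The reactant `C[C:5](C)(C)[CH:3](N)[OH:8]` is a single neutral molecule with no ring. Its carbon C3 is saturated and has four different neighbours: the hydroxyl oxygen O8, the nitrogen of a primary amino group, one hydrogen and the quaternary carbon C5. C5 carries three methyl groups and, with them, makes up a tert-butyl group on C3. H8 is the hydroxyl hydrogen; as drawn, it stands on O8, two bonds from C3 and three bonds from C5. O8 and C5 are thus both attached to C3, and the hydrogen that is transferred passes between these two substituents of one carbon. The amino group, the hydrogen on C3 and the three methyl groups take no part in the bond changes. At the saddle point the reacting atoms C5, C3, O8 and H8 form a ring of four atoms. The products are `C[CH:5](C)C`, isobutane, in which C5 bears the former H8 in place of C3, and `N[CH:3]=[O:8]`, formamide, in which O8 is a carbonyl oxygen on C3. Barriers from the minimum at the reactant end of the path, in electronic energy, in the gas phase, on geometries optimised at B3LYP-D3(BJ)/def2-SVP. The barrier of this step: 75.7 kcal/mol at M06-2X/def2-TZVP; 75.6 kcal/mol at ωB97M-V/def2-TZVP; the move, -0.1 kcal/mol. In its class, 194 steps computed alike, the same change comes to -0.3 kcal/mol in the median and to between -1.2 kcal/mol and 0.0 kcal/mol in eight of ten: this step lies inside that span. Between M06-2X/def2-TZVP and ωB97M-V/def2-TZVP the class's median move is small, -0.3 kcal/mol: on a next step of this class computed alike it is the allowance that counts: 0.9 kcal/mol around the barrier at M06-2X/def2-TZVP with the median added, as in eight of ten or more of these steps. For this step too the sum came within the allowance: 75.4 kcal/mol, 0.2 kcal/mol from its barrier at ωB97M-V/def2-TZVP; without the median added the miss is 0.1 kcal/mol; this step is one of the 194 steps counted.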